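Question: how high is the barrier of the step `C[C:5]1(C)[CH:4]=[CH:9][CH:6]=[C:2](c2ccc(C#N)cc2)[S:3]1>>C[C:5](C)=[CH:4]/[CH:9]=[CH:6]\[C:2](c1ccc(C#N)cc1)=[S:3]`, and on what does the quoted number depend?

The reactant holds a six-membered ring. C5 is saturated, carries two methyl groups and is bonded to S3 and C4. C2 is bonded to S3 and C6 and carries a phenyl ring with a cyano group in the para position. C4-C9 and C6-C2 are drawn as double bonds. As drawn, from left to right, this step is a six-electron ring opening of a 2H-thiopyran, in which the bond from sulfur to the saturated ring carbon breaks, to an open-chain thiocarbonyl compound with a cis middle double bond. S3-C5 breaks. S3-C2 rises to a double bond, C5-C4 rises to a double bond and C9-C6 rises to a double bond, while C4-C9 drops to a single bond and C6-C2 drops to a single bond.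

The forecaster reasoned that the two methyl groups on C5 would make S3-C5 a weak tertiary bond. The forecaster reasoned that the aryl group on C2 would conjugate with the nascent thiocarbonyl and stabilize the transition state. It expected these two effects to ease the barrier. The forecaster argued that a carbon-sulfur double bond would be a poor one. It reasoned that trading the single bond for that double bond would cost energy, so the opened form should lie above the ring.

To answer in numbers, barriers are counted from the reactant at its lowest located minimum; unless something else is named they are given in electronic energy, in the gas phase, at ωB97M-V/def2-TZVP//B3LYP-D3(BJ)/def2-SVP. On that count the calculation gives a barrier in electronic energy above the reactant at its lowest located minimum at ωB97M-V/def2-TZVP//B3LYP-D3(BJ)/def2-SVP in the gas phase that comes to 31.3 kcal/mol. The blind forecast of 26.0 kcal/mol for the barrier in electronic energy above the reactant at its lowest located minimum at ωB97M-V/def2-TZVP//B3LYP-D3(BJ)/def2-SVP in the gas phase came out 5.3 kcal/mol too low.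

The path has a starting point of its own, which yields a barrier in electronic energy above the minimum at the reactant end of the path at ωB97M-V/def2-TZVP//B3LYP-D3(BJ)/def2-SVP in the gas phase that comes to 31.2 kcal/mol.

Turning to the level of theory, keeping the structures of the saddle point and of the minima on both sides as B3LYP-D3(BJ)/def2-SVP gave them, the barrier in electronic energy above the reactant at its lowest located minimum in the gas phase is 23.6 kcal/mol at B3LYP-D3(BJ)/def2-SVP, 22.8 kcal/mol at B3LYP/6-31G(d), 23.9 kcal/mol at B3LYP-D3(BJ)/def2-TZVP, 28.5 kcal/mol at ωB97X-D/6-311+G(d,p) and 31.3 kcal/mol at ωB97M-V/def2-TZVP. Three shifts can be read from this series. First, set against B3LYP-D3(BJ)/def2-SVP, B3LYP/6-31G(d)//B3LYP-D3(BJ)/def2-SVP moves the barrier, counted from the reactant at its lowest located minimum, by 0.8 kcal/mol, which counts as about the same, both in electronic energy in the gas phase. Second, set against B3LYP-D3(BJ)/def2-SVP, B3LYP-D3(BJ)/def2-TZVP//B3LYP-D3(BJ)/def2-SVP moves the barrier, counted from the reactant at its lowest located minimum, by 0.3 kcal/mol, which counts as about the same, both in electronic energy in the gas phase. Third, set against B3LYP-D3(BJ)/def2-SVP, ωB97X-D/6-311+G(d,p)//B3LYP-D3(BJ)/def2-SVP raises the barrier, counted from the reactant at its lowest located minimum, by 4.9 kcal/mol, both in electronic energy in the gas phase.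

The medium comes last, with four continuum models in two pairs. In the first pair, going from the gas phase to a conductor-like polarizable continuum model of toluene at B3LYP-D3(BJ)/def2-SVP, in electronic energy, moves the barrier, counted from the reactant at its lowest located minimum, by 0.1 kcal/mol, which counts as about the same, and going from the gas phase to the SMD (solvation model based on density) continuum model of toluene at B3LYP-D3(BJ)/def2-SVP, in electronic energy, moves the barrier, counted from the reactant at its lowest located minimum, by 0.3 kcal/mol, which counts as about the same. In the second pair, going from the gas phase to a conductor-like polarizable continuum model of acetonitrile at B3LYP-D3(BJ)/def2-SVP, in electronic energy, moves the barrier, counted from the reactant at its lowest located minimum, by 0.3 kcal/mol, which counts as about the same, and going from the gas phase to the SMD (solvation model based on density) continuum model of acetonitrile at B3LYP-D3(BJ)/def2-SVP, in electronic energy, moves the barrier, counted from the reactant at its lowest located minimum, by 0.4 kcal/mol, which counts as about the same.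

Where the step leads is the remaining question. The step has a 22.5 kcal/mol reaction energy in electronic energy between the minima at the two ends of the path at ωB97M-V/def2-TZVP//B3LYP-D3(BJ)/def2-SVP in the gas phase. The geometry's own level yields a 16.8 kcal/mol reaction energy in electronic energy between the minima at the two ends of the path at B3LYP-D3(BJ)/def2-SVP in the gas phase. The calculation also finds a 19.1 kcal/mol reaction energy in electronic energy between the separate, relaxed molecules of the two sides at ωB97M-V/def2-TZVP//B3LYP-D3(BJ)/def2-SVP in the gas phase. The blind forecast of 7.0 kcal/mol for the reaction energy in electronic energy between the separate, relaxed molecules of the two sides at ωB97M-V/def2-TZVP//B3LYP-D3(BJ)/def2-SVP in the gas phase came out 12.1 kcal/mol too low.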